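Notes to self on what "the barrier" means for this step. Start from the drawings. The dipole `CC[C:6]#[N+:7][CH2-:9]` has an ethyl group on C6, the positive nitrogen N7 beside it, and an unsubstituted methylene end C9 carrying the negative formal charge. The alkyne `C[C:4]#[C:3]Br` has bromine on C3 and a methyl group on C4. In the product `CC[C:6]1=[N:7][CH2:9][C:4](C)=[C:3]1Br` the new bonds C6-C3 and C9-C4 close a five-membered ring. C3-C4 and C6-N7 each drop to a double bond.

The forecaster reasoned that the dipole has a high-lying filled orbital and would react readily with almost any pi partner. It reasoned that bromine should bring the empty orbital of the alkyne down somewhat. The ethyl and methyl groups were expected to add only mild drag. Bending the linear dipole toward the ring shape should cost something, so the forecaster pictured a real yet easily paid price at the saddle point. For the reaction energy the forecaster argued that two pi bonds would be traded for two sigma bonds, that a high-energy charged dipole would be consumed, and that the ring formed should be a relaxed one.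

Convention before any number: energies are given in electronic energy at ωB97M-V/def2-TZVP//B3LYP-D3(BJ)/def2-SVP in the gas phase, unless something else is named, and a barrier is counted from the separated molecules. For the climb itself the calculation finds an 8.9 kcal/mol barrier in electronic energy above the separated molecules at ωB97M-V/def2-TZVP//B3LYP-D3(BJ)/def2-SVP in the gas phase. On the height, the blind forecast of 6.0 kcal/mol for the barrier in electronic energy above the separated molecules at ωB97M-V/def2-TZVP//B3LYP-D3(BJ)/def2-SVP in the gas phase lies 2.9 kcal/mol under the calculated value. The blind forecast of -75.0 kcal/mol for the reaction energy in electronic energy between the separate, relaxed molecules of the two sides at ωB97M-V/def2-TZVP//B3LYP-D3(BJ)/def2-SVP in the gas phase lies 28.3 kcal/mol over the calculated value.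

Now the kind of energy, one layer at a time. With vibrations in their ground state, going from electronic energy to electronic energy with zero-point energy at B3LYP-D3(BJ)/def2-SVP in the gas phase moves the barrier, counted from the separated molecules, by 0.7 kcal/mol, which counts as about the same. The enthalpy of activation is the difference in heat content between saddle point and starting point, meaning electronic energy plus zero-point and thermal terms. For this step, going from electronic energy to enthalpy at B3LYP-D3(BJ)/def2-SVP in the gas phase moves the barrier, counted from the separated molecules, by 0.5 kcal/mol, which counts as about the same. Free energy is the next layer: going from electronic energy to free energy (harmonic, 1 atm) at B3LYP-D3(BJ)/def2-SVP in the gas phase raises the barrier, counted from the separated molecules, by 11.0 kcal/mol. Treating the low modes after Grimme and changing the standard state leaves a 19.0 kcal/mol barrier in free energy (low modes after Grimme, 1 M) above the separated molecules at ωB97M-V/def2-TZVP//B3LYP-D3(BJ)/def2-SVP in the gas phase.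

Last question: from where is the count taken? The two partners form a complex on the way in, and that complex is a second legitimate zero. Counted from there, the same saddle point shows a 13.5 kcal/mol barrier in electronic energy above the complex of the two partners at ωB97M-V/def2-TZVP//B3LYP-D3(BJ)/def2-SVP in the gas phase. The free-energy version with that zero is a 15.0 kcal/mol barrier in free energy (low modes after Grimme, 1 M) above the complex of the two partners at ωB97M-V/def2-TZVP//B3LYP-D3(BJ)/def2-SVP in the gas phase. As for the distance between the two zeros on the geometry level, counted from the complex of the two partners the barrier in electronic energy at B3LYP-D3(BJ)/def2-SVP in the gas phase is 6.0 kcal/mol higher than counted from the separated molecules. The depth of the complex is no sharp number here: in a double-zeta basis close partners borrow each other's basis functions, and that lowers both the complex and the transition state by a few kcal/mol against the separated molecules.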